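One bond has to be made and two broken in `C[S@:7](=[N:8]C(=O)C1CC1)[C:2](C)(C)[CH3:3]>>C[S:7][NH:8]C(=O)C1CC1.C[C:2](C)=[CH2:3]`: H3-N8 forms, while H3-C3 and C2-S7 break. As drawn, from left to right, this step is a syn elimination of a sulfilimine over five centres, the nitrogen taking the beta hydrogen, giving an alkene and a sulfenamide. The starting material `C[S@:7](=[N:8]C(=O)C1CC1)[C:2](C)(C)[CH3:3]` is a single molecule with a stereocentre at sulfur, as drawn. S7 carries three groups: a methyl group, a tert-butyl group attached through C2, and N8 through a double bond. N8 bears no hydrogen at the start; its other substituent is a carbonyl group with a three-membered carbon ring on it. C2 is a quaternary carbon bearing S7, two methyl groups and C3. C3 is the third methyl carbon of the tert-butyl group, and H3 is one of its three hydrogens. H3 passes from C3 to N8 within the one molecule, and the molecule splits in two. One fragment is the sulfenamide `C[S:7][NH:8]C(=O)C1CC1`, where N8 now bears the former H3 and a single bond joins it to S7. The other is the alkene `[CH2:3]=[C:2](C)C`, where C3-C2 rises to a double bond. Barriers from the reactant at its lowest located minimum, in electronic energy, in the gas phase, on geometries optimised at B3LYP-D3(BJ)/def2-SVP. +1.4 kcal/mol: by so much this step's barrier moves from M06-2X/def2-TZVP, 31.2 kcal/mol, to ωB97M-V/def2-TZVP, 32.6 kcal/mol. In its class, 95 steps computed alike, the same change comes to +1.2 kcal/mol in the median and to between +0.8 kcal/mol and +1.6 kcal/mol in eight of ten: this step lies inside that span. The barrier at ωB97M-V/def2-TZVP of a next step computed alike is estimated by its barrier at M06-2X/def2-TZVP with the class's median added, give or take 0.4 kcal/mol: for eight of ten or more of the counted steps the allowance was enough. If nothing is added, this step's barrier at M06-2X/def2-TZVP is 1.4 kcal/mol off the one at ωB97M-V/def2-TZVP; the sum with the median is 32.4 kcal/mol, 0.2 kcal/mol the distance left: within the allowance. The 95 steps counted include this step.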